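How far along its path does the saddle point of this step lie, and where does that place the step among the others of its class?

At the reactant end of the path, before any bond has started to change, two separate molecules are present: the aryl azide `COc1ccc([N:4]=[N+:6]=[N-:7])cc1` and the methylcyclopropene `C[C:5]1=[CH:8]C1`. At the other end stands one bicyclic product, `COc1ccc([N:4]2[N:6]=[N:7][C@H:8]3C[C@@:5]23C)cc1`. The step drawn here, read from left to right, is a 1,3-dipolar cycloaddition of an azide to an alkene.

Take the azide. Its chain N4, N6, N7 is drawn with two double bonds, a formal positive charge on N6 and a formal negative charge on N7. N4 is the substituted end of this chain: it carries the benzene ring, and that ring bears a methoxy group at the position opposite N4. N6 and N7 carry no substituent.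

Now the alkene. C5 and C8 are the two doubly bonded atoms of a three-membered carbon ring, and the third atom of that ring is a methylene carbon bonded to both. C5 carries a methyl group and C8 carries one hydrogen, so the two ends of the double bond are different.

Two bonds form in this step. N4-C5 forms between the nitrogen that bears the aryl group and the carbon that bears the methyl group. N7-C8 forms between the unsubstituted terminal nitrogen and the carbon that bears the hydrogen. C5-C8 drops to a single bond and remains part of the three-membered ring. N4-N6 drops to a single bond. In the product as drawn, N6 and N7 are joined by a double bond.

The atoms N4, N6, N7, C8 and C5 thus make up a new ring in the product, and this ring shares the C5-C8 edge with the three-membered ring. C5 now bears N4, the methyl group, the methylene carbon and C8. C8 bears N7, its hydrogen, the methylene carbon and C5. The aryl group with its methoxy group stays on N4.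

How far have N4-C5 and N7-C8 come at the saddle point of this path?

How far a bond has come means the share that it has made of its change in Wiberg bond order between the path's two ends; energies are electronic, at B3LYP-D3(BJ)/def2-SVP, in the gas phase, counted from the complex of the two partners. The barrier comes to 15.7 kcal/mol, the reaction energy to -41.8 kcal/mol. The saddle point in numbers: N4-C5 2.29 Å (bond order 0.22) and N7-C8 2.20 Å (bond order 0.29). On the mean the two forming bonds have come 25% of their way at the saddle point; the 434 steps of its class computed alike show a median of 35%, eight of ten between 26% and 39%: this step lies at the lower edge of that span, within a point of its end. Halved at the median of their reaction energies, -21.0 kcal/mol, these steps show a median of 34% at the saddle points of the more downhill half and of 37% in the other half: in this class the bonds have come less far at the saddle points of the more downhill steps; this step is of the more downhill half. Taken class by class, 87 classes computed alike: the classes' saddle points lie at a median of 27% in the third with the most downhill median reaction energies (-107.9 kcal/mol to -31.5 kcal/mol), 39% in the middle third, 51% in the third at the uphill end (-9.5 kcal/mol to +39.7 kcal/mol); this step's class, at -21.0 kcal/mol, belongs to the middle third; for related steps textbooks know this direction, the more downhill the earlier the saddle point, as the Hammond postulate. Eight of ten or more of the steps of this step's class keep within 9 points of its median; allow for as much on a next step of the class; less far the more downhill that next step is.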